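Notes for later, one step, structures in full. Start at the reactant end of the path, with every bond still as drawn: `CCO[C:3]1=[CH:10][CH:5]=[CH:4][CH2:7][S:1](=O)(=O)[CH2:2]1>>CCO[C:3](/[CH:10]=[CH:5]\[CH:4]=[CH2:7])=[CH2:2].O=[S:1]=O`. As drawn, from left to right, this step is a cheletropic loss of sulfur dioxide from a 2,7-dihydrothiepine 1,1-dioxide to a hexa-1,3,5-triene whose middle double bond is cis along the chain.

The left side is a seven-membered ring of six carbons and one sulfur. Going round it from the sulfur, the atoms are S1, C2, C3, C10, C5, C4 and C7, and C7 is bonded back to S1. S1 carries two oxo oxygens and stands between two methylene carbons, C2 and C7. C3 carries the ethoxy group, attached through its oxygen, and is the direct neighbour of C2. C10, C5 and C4 each carry one hydrogen, and C4 is the direct neighbour of C7. So the two carbons that hold the sulfur are both methylene groups, and the difference lies next door: beside C2 a carbon with the ethoxy group, beside C7 a carbon with a hydrogen. Neither side of the reaction has a formal charge.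

Now the changes, read straight off the drawing. Two bonds break: C7-S1 and C2-S1. Both run from S1 to a methylene carbon. The sulfur leaves with its two oxygens, and no two atoms become bonded that were not bonded on the left. One molecule goes in and two come out. C10-C3 and C4-C5 are the ring's two double bonds as drawn, and each drops to a single bond. C5-C10, C7-C4 and C3-C2 are single as drawn, and each rises to a double bond. The count of carbon-carbon double bonds goes from two to three.

On the right the six carbons form an open chain in the order C2, C3, C10, C5, C4, C7, with C2 and C7 as its two methylene ends. The chain's double bonds lie at its two ends and in its middle. The ethoxy group stays on C3, which is now an inner carbon of the chain, one atom in from the C2 end. No hydrogen moves anywhere in the step: C2 and C7 keep two each, and C10, C5 and C4 keep one each.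

Energies are electronic, at B3LYP-D3(BJ)/def2-SVP in the gas phase, counted from the minimum at the reactant end of the path; how far a bond has come means the share made of its change in Wiberg bond order between the path's two ends. The step has a barrier of 15.5 kcal/mol and a reaction energy of +8.4 kcal/mol. The saddle point has C7-S1 at 2.50 Å (bond order 0.21) and C2-S1 at 2.10 Å (bond order 0.46). The 106 steps of its class, computed alike, have a median of 64% for how far the two breaking bonds have come at the saddle point, and eight of ten lie between 59% and 67%; here it is 58% on the mean: this step lies at the lower edge of that span, within a point of its end. These steps split at their median reaction energy, +12.3 kcal/mol: the less uphill half has its saddle points at a median of 63%, the other half at 65%: 2 points apart, the less uphill half the less far along, but step by step the tie is weak (a correlation of +0.47 between reaction energy and progress; under +0.50): in this class the two halves do not part clearly; this step is of the less uphill half. Its class beside two others computed alike, in the order of their median reaction energies; each gives that median and the median of how far the bonds have come at the saddle points: an epoxidation of an alkene by a peracid (the Prilezhaev reaction), 179 steps: -53.6 kcal/mol, 27%; a transfer of two hydrogens from an amine borane to a carbonyl group, 235 steps: -17.5 kcal/mol, 38%; this step's class, 106 steps: +12.3 kcal/mol, 64%. Within 5 points of the median of this step's class: there lie eight of ten or more of its steps, and so much a next step of the class has to allow for. With the geometries unchanged, a better level, ωB97M-V/def2-TZVP, gives this step a barrier of 31.2 kcal/mol and a reaction energy of +19.6 kcal/mol. At ωB97M-V/def2-TZVP the median reaction energy for this step's class would be about +22 kcal/mol in place of +12.3 kcal/mol.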